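Look first at what sits where in the two partners, `CO[c:8]1[cH:2][cH:9]o[cH:1]1` and `COC(OC)[CH:6]=[O:4]`. The ring partner has five ring atoms, one of them oxygen, and carries a methoxy group on C8. C1 stands between that carbon and the ring oxygen, while C9 stands between C2 and the ring oxygen. So the two carbons beside the ring oxygen are different: C1 has the methoxy-bearing carbon as its neighbour, and C9 has C2, which bears only hydrogen. The other partner is an aldehyde, with a dimethoxymethyl group and a hydrogen on C6 and a double bond from C6 to O4.

Two bonds form, one from C6 and one from O4, and they go to C1 and C9. That gives a fork. In `CO[c:8]1[cH:2][cH:9]o[cH:1]1.COC(OC)[CH:6]=[O:4]>>COC(OC)[C@H:6]1[C@H:1]2O[C@H:9]([CH:2]=[C:8]2OC)[O:4]1`, C1-C6 forms and C9-O4 forms: this is the meta way. In `CO[c:8]1[cH:2][cH:9]o[cH:1]1.COC(OC)[CH:6]=[O:4]>>COC(OC)[C@H:6]1[C@H:9]2O[C@H:1]([C:8](OC)=[CH:2]2)[O:4]1`, C9-C6 forms and C1-O4 forms: this is the para way. Each way has an exo and an endo path, with the same new bonds in both. The meta way ends in `CO[C:8]1=[CH:2][C@H:9]2O[C@@H:1]1[C@H:6](C(OC)OC)[O:4]2` on the exo path and `CO[C:8]1=[CH:2][C@@H:9]2[O:4][C@H:6](C(OC)OC)[C@H:1]1O2` on the endo path; the para way ends in `CO[C:8]1=[CH:2][C@@H:9]2O[C@H:1]1[O:4][C@H:6]2C(OC)OC` on the exo path and `CO[C:8]1=[CH:2][C@H:9]2O[C@@H:1]1[O:4][C@H:6]2C(OC)OC` on the endo path. On every path C6-O4 drops to a single bond, C1-C8 and C2-C9 drop to single bonds, and C8-C2 rises to a double bond. At the transition state the reacting atoms form a ring of six atoms on each path.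

How high is each barrier? Does the choice of meta or para count for the barrier, and does the choice of exo or endo? At each transition state, how far has each new bond come?

The charges are IAO charges and the bond orders are of Wiberg's kind, in the IAO basis, at B3LYP-D3(BJ)/def2-SVP. Begin with the meta pair. C1-C6 stands at 69% of its change in bond order at the transition state of the exo meta path, and C9-O4 stands at 36% of its change in bond order. In the endo form, C1-C6 stands at 65% of its change in bond order at the transition state of the endo meta path, and C9-O4 stands at 35% of its change in bond order. The para pair comes next, exo form in front: C9-C6 stands at 63% of its change in bond order at the transition state of the exo para path, and C1-O4 stands at 37% of its change in bond order. For the endo form, C9-C6 stands at 64% of its change in bond order at the transition state of the endo para path, and C1-O4 stands at 38% of its change in bond order.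

With the four structures in hand, the energies come next. Energies are given in electronic energy at ωB97M-V/def2-TZVP//B3LYP-D3(BJ)/def2-SVP in the gas phase and a barrier is counted from the separated molecules, unless something else is named. Across the four paths, in rising order of the barrier in electronic energy above the separated molecules at ωB97M-V/def2-TZVP//B3LYP-D3(BJ)/def2-SVP in the gas phase: the endo meta path, 14.6 kcal/mol, and the exo meta path, 15.2 kcal/mol, about the same; the endo para path, 20.1 kcal/mol, and the exo para path, 20.5 kcal/mol, about the same. Within the meta pair, the barrier in electronic energy above the separated molecules at ωB97M-V/def2-TZVP//B3LYP-D3(BJ)/def2-SVP in the gas phase of the exo meta path and that of the endo meta path lie 0.6 kcal/mol apart, which counts as about the same. The endo meta path and the exo meta path lie too close to name a winner. Across the fork, the barrier in electronic energy above the separated molecules at ωB97M-V/def2-TZVP//B3LYP-D3(BJ)/def2-SVP in the gas phase of the endo para path lies 5.5 kcal/mol above that of the endo meta path. For the exo form of the para pair, the barrier in electronic energy above the separated molecules at ωB97M-V/def2-TZVP//B3LYP-D3(BJ)/def2-SVP in the gas phase of the exo para path lies 5.9 kcal/mol above that of the endo meta path.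

How far along the path do these structures stand? The transition state is central in all four paths. Does one kind of new bond stand further along on each path? For the meta pair, C1-C6 is further along than C9-O4 at the transition state of the endo meta path, and at the transition state of the exo meta path, C9-O4 is less advanced than C1-C6. For the para pair, at the transition state of the endo para path, C1-O4 is less advanced than C9-C6, and at the transition state of the exo para path, C9-C6 is further along than C1-O4.

Next come the charges on the reacting atoms, meta against para, with the exo forms as the example. The two ring carbons appear as C1 with a charge of 0.00 e at the transition state of the exo meta path and C9 with a charge of 0.18 e. The aldehyde atoms appear as C6 with a charge of 0.12 e and O4 with a charge of -0.53 e. On the para side, the ring carbons appear as C9 with a charge of 0.05 e at the transition state of the exo para path and C1 with a charge of 0.12 e. The aldehyde atoms there appear as C6 with a charge of 0.11 e and O4 with a charge of -0.50 e.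

For the products themselves, in rising order of the reaction energy in electronic energy between the separate, relaxed molecules of the two sides at ωB97M-V/def2-TZVP//B3LYP-D3(BJ)/def2-SVP in the gas phase: the exo meta path, -8.7 kcal/mol, and the endo meta path, -8.4 kcal/mol, and the exo para path, -8.2 kcal/mol, and the endo para path, -7.8 kcal/mol, about the same.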